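How far along its path does the saddle point of this step lie, and where does that place the step among others of its class?

At the reactant end of the path, before any bond has started to change, the alcohol `OCc1cccc(C(F)(F)F)c1` and the imine `C/C=N/C` are both intact. The reaction as drawn, with its reacting atoms labelled, is `FC(F)(F)c1cccc([CH2:7][OH:9])c1.C/[CH:1]=[N:8]/C>>FC(F)(F)c1cccc([CH:7]=[O:9])c1.C[CH2:1][NH:8]C`. The step drawn here, read from left to right, is an uncatalysed transfer of two hydrogens from an alcohol to an imine.

The alcohol is a benzene ring with two substituents. One is the trifluoromethyl group. The other is the methylene carbon C7, which carries the hydroxyl oxygen O9 and two hydrogens, one of them named H7; O9 in turn carries H9. One ring carbon stands between the ring carbon bearing C7 and the ring carbon bearing the trifluoromethyl group, so the two substituents are meta to each other. In the imine, C1 is doubly bonded to N8. C1 carries a methyl group and one hydrogen, and N8 carries a methyl group and no hydrogen.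

The reacting atoms therefore bear these groups as drawn: the substituted ring on C7, a methyl group on C1 and a methyl group on N8, while O9 carries only H9 beside C7. The trifluoromethyl group stands on no reacting atom.

Two hydrogens change places. H7 passes from C7 to C1: H7-C7 breaks and H7-C1 forms. H9 passes from O9 to N8: O9-H9 breaks and H9-N8 forms. That makes two bonds broken and two formed, all of them to hydrogen. C7-O9 rises to a double bond and C1-N8 drops to a single bond, and neither of these two links is cut.

The alcohol ends as the aldehyde `[O:9]=[CH:7]c1cccc(C(F)(F)F)c1`, in which C7 carries O9 through a double bond, one hydrogen and the ring, with the trifluoromethyl group still meta. The imine ends as the amine `C[CH2:1][NH:8]C`, in which C1 is a methylene carbon between its methyl group and N8, and N8 holds the former H9, its methyl group and the ethyl group so formed. All six bond changes belong to the one step drawn.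

A bond's progress is the share made of its change in Wiberg bond order from end to end of the path; the energies, electronic, in the gas phase, at B3LYP-D3(BJ)/def2-SVP, count from the complex of the two partners. The step has a barrier of 32.3 kcal/mol and a reaction energy of +1.6 kcal/mol. The saddle point in numbers: H7-C1 1.56 Å (bond order 0.30), H9-N8 1.13 Å (bond order 0.62), H7-C7 1.26 Å (bond order 0.61) and O9-H9 1.40 Å (bond order 0.27). There the four forming and breaking bonds have come 49% of their way on the mean; in its class, 38 steps computed alike, the median is 52% and eight of ten lie between 49% and 56%: this step lies at the lower edge of that span, within a point of its end. Halved at the median of their reaction energies, +2.2 kcal/mol, these steps show a median of 50% at the saddle points of the less uphill half and of 53% in the other half: in this class the bonds have come less far at the saddle points of the less uphill steps; this step is of the less uphill half. Taken class by class, 116 classes computed alike: the classes' saddle points lie at a median of 27% in the third with the most downhill median reaction energies (-107.7 kcal/mol to -31.9 kcal/mol), 40% in the middle third, 51% in the third at the uphill end (-6.0 kcal/mol to +37.8 kcal/mol); this step's class, at +2.2 kcal/mol, belongs to the last third; for related steps textbooks know this direction, the more downhill the earlier the saddle point, as the Hammond postulate. On a next step of this step's class allow for 4 points to either side of the class's median: eight of ten or more of its steps lie within that; less far the less uphill that next step is.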